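On the reactant side there is a six-membered quinone ring with two carbonyl groups and one fluorine on a ring double bond, and next to it a peracid with its acetyl group and its hydroperoxy end.

`O=C1C=CC(=O)[CH:6]=[C:1]1F.C[C:4](=[O:10])[O:3][OH:2]>>O=C1C=CC(=O)[C@H:6]2[C@:1]1(F)[O:2]2.C[C:4]([OH:10])=[O:3]`

An epoxide closes on the fluorinated double bond and acetic acid leaves: C1-O2 forms, C6-O2 forms, H2-O10 forms, O2-H2 breaks, O2-O3 breaks. In the computed path each end of the path is one complex in which the molecules lie side by side.

In the order reactant end of the path, transition state, product end, the bonds that change have these Wiberg orders (IAO basis, at B3LYP-D3(BJ)/def2-SVP): C1-O2 0.00, 0.40, 0.93; C6-O2 0.00, 0.31, 0.89; H2-O10 0.08, 0.25, 0.76; O2-H2 0.77, 0.61, 0.09; O2-O3 0.98, 0.49, 0.00; O3-C4 1.06, 1.34, 1.74; C1-C6 1.73, 1.33, 0.93; C4-O10 1.76, 1.54, 1.14.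

O2-O3 is the peroxide link of the peracid, and O2-H2 is the bond from the outer peroxide oxygen to its hydrogen; among the bonds that form or break the one furthest along at the transition state is O2-O3, which breaks, at 50% of its change in bond order; the one least far along is O2-H2, which breaks, at 23%.

Atom by atom, the IAO charge, at B3LYP-D3(BJ)/def2-SVP, in e at the reactant end of the path, the transition state, the product end: C1 0.26, 0.38, 0.44; C6 -0.21, -0.15, 0.00; O2 -0.33, -0.36, -0.37; H2 0.35, 0.34, 0.35; O3 -0.17, -0.33, -0.48; C4 0.51, 0.53, 0.54; O10 -0.43, -0.49, -0.47.

O3 is the inner peroxide oxygen, the one attached to the acetyl carbon C4, and it ends as the carbonyl oxygen of acetic acid; among the named atoms O3 has become more negative by 0.16 e on the way to the transition state, more than any other. C1 is the ring carbon that carries the fluorine, with a carbonyl group as its ring neighbour, and it ends as an epoxide carbon; among the named atoms C1 has become more positive by 0.12 e on the way to the transition state, more than any other. About half of the shift in charge on the named atoms is done by the transition state. Added up over the changing bonds that end at one atom, the Wiberg orders at the reactant end of the path, at the transition state and at the product end come to: O3 (O2-O3 and O3-C4): 2.04, 1.83, 1.74, at the transition state neither lowest nor highest by as much as 0.10; C1 (C1-O2 and C1-C6): 1.73, 1.73, 1.86, at the transition state neither lowest nor highest by as much as 0.10.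

For the transfer of oxygen O2 onto the fluorinated ring bond the calculation gives a barrier of 30.4 kcal/mol in electronic energy above the separated molecules at ωB97M-V/def2-TZVP//B3LYP-D3(BJ)/def2-SVP in the gas phase.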